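I start with what is drawn. The first molecule is `CNC`, labelled `C[NH:4][CH3:1]`. N4 carries H4, one methyl group that stays as it is, and the carbon C1. C1 carries H1. The second molecule is `NC=O`, labelled `N[CH:7]=[O:6]`. C7 is doubly bonded to O6 and bears an amino group.

Now the products. They are `[CH2:1]=[N:4]C` and `N[CH2:7][OH:6]`. I read off the changes. C1-H1 breaks. N4-H4 breaks. H1-O6 forms. H4-C7 forms. C1-N4 rises to a double bond. C7-O6 drops to a single bond. Two hydrogens cross from one molecule to the other. I count the reacting atoms: C1, H1, O6, C7, H4, N4. That is a ring of six atoms at the transition state.

What would one expect from the structures alone? The forecaster reasoned that the lone pair on N4 could support C1 as H1 departs. It mistook O6 for the most basic site, though the amine nitrogen N4 is more basic, and so thought that H1 should move to O6 as the opening motion, with C1-H1 changing before H1-O6. The forecaster argued that C7 would take up H4 only once O6 had received its hydrogen. It therefore expected a path in two stages over a single saddle. It expected the transition state to be central. The forecaster judged that a neutral exchange with no catalyst and no polar medium should be costly, and that losing the amide stabilization would add to the cost.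

Now I walk the path. I fix my conventions before any number: barriers are counted from the complex of the two partners; unless something else is named they are given in electronic energy, in the gas phase, at B3LYP-D3(BJ)/def2-SVP. Also, bond orders are Wiberg bond orders in the IAO basis.

I look at the reactant end. Where do the two hydrogens stand there? The calculation gives that at 1% of the stretch of the path in which the bonds change the electronic energy at B3LYP-D3(BJ)/def2-SVP in the gas phase is 17.5 kcal/mol above the complex of the two partners, with H4-C7 at 1.90 Å (bond order 0.04), H1-O6 at 1.70 Å (0.06), N4-H4 at 1.02 Å (0.88), C1-H1 at 1.09 Å (0.88).

Next I want the top of the path. I watch the same four bonds there. The calculation gives that at 57% of that stretch the energy is 64.2 kcal/mol, with H4-C7 at 1.37 Å (bond order 0.42), H1-O6 at 1.11 Å (0.58), N4-H4 at 1.25 Å (0.50), C1-H1 at 1.51 Å (0.31).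

Where along the path is that? On the position: the blind forecast that the transition state would be central holds: judged by how far the bond changes have come, the transition state is central.

How do the two transfers compare at the saddle? The calculation finds that at the transition state, C1-H1 is further along than N4-H4, and that at the transition state, H4-C7 is less advanced than H1-O6.

Do the bonds change in separate phases? On the shape of the path: the blind forecast that the path would run in two stages does not hold: along the path the bonds change in one stage.

And the sequence within the transfer of H1? Here the forecast that C1-H1 would change before H1-O6 along the path stays open: the calculation does not settle it.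

Now the height. The calculation gives a 64.2 kcal/mol barrier in electronic energy above the complex of the two partners at B3LYP-D3(BJ)/def2-SVP in the gas phase. On the same geometry it also gives a 70.9 kcal/mol barrier in electronic energy above the complex of the two partners at ωB97M-V/def2-TZVP//B3LYP-D3(BJ)/def2-SVP in the gas phase. On the height, the blind forecast of 45.0 kcal/mol for the barrier in electronic energy above the complex of the two partners at B3LYP-D3(BJ)/def2-SVP in the gas phase came out 19.2 kcal/mol too low.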